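What sits on the reacting atoms? In `OC/[CH:3]=[CH:6]\[O:5][CH2:7][CH:1]=[CH2:8]`, C3 carries a hydroxymethyl group and is double-bonded to C6, which bears hydrogen and is joined to O5. Beyond O5 lies an unsubstituted allyl chain, C7, C1 and C8. The step as drawn is `OC/[CH:3]=[CH:6]\[O:5][CH2:7][CH:1]=[CH2:8]>>OC[C@@H:3]([CH2:8][CH:1]=[CH2:7])[CH:6]=[O:5]`.

As drawn, from left to right, this step is a Claisen-type [3,3]-sigmatropic rearrangement of an allyl vinyl or allyl aryl ether, sulfide or amine.

Which bonds must change? C3-C8 forms and O5-C7 breaks. C6-O5 rises to a double bond, and so does C7-C1. C3-C6 drops to a single bond, as does C1-C8. The reacting atoms form a ring of six atoms at the transition state, in the boat form.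

What might one estimate from this alone? The forecaster reasoned that the substituents would have a weak electronic effect. It expected the bare allyl chain to offer no extra stabilisation at C7 or C1. The forecaster thought that the free hydroxyl might stabilise the reactant slightly through a weak contact with the ether oxygen. That should nudge the barrier upward. The boat shape was expected to add a penalty to the barrier of an unactivated rearrangement. For the energy of the step, the forecaster argued that a strong carbon-oxygen double bond and a carbon-carbon single bond would replace a carbon-oxygen single bond and a carbon-carbon double bond. It expected that exchange to make the formation of an ordinary branched aldehyde exothermic.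

Before any figure can be trusted, one must ask what kind of figure it is. Here, unless something else is named, an energy here is an electronic energy at ωB97M-V/def2-TZVP on geometries from B3LYP-D3(BJ)/def2-SVP in the gas phase, and a barrier is counted from the reactant at its lowest located minimum.

How high is the saddle point, then? The calculation gives a 34.8 kcal/mol barrier in electronic energy above the reactant at its lowest located minimum at ωB97M-V/def2-TZVP//B3LYP-D3(BJ)/def2-SVP in the gas phase. The blind forecast of 33.0 kcal/mol for the barrier in electronic energy above the reactant at its lowest located minimum at ωB97M-V/def2-TZVP//B3LYP-D3(BJ)/def2-SVP in the gas phase was 1.8 kcal/mol too low, which counts as a hit.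

Does the starting point of the count matter? The other zero available yields a 34.8 kcal/mol barrier in electronic energy above the minimum at the reactant end of the path at ωB97M-V/def2-TZVP//B3LYP-D3(BJ)/def2-SVP in the gas phase.

How much rests on the method? Keeping the structures of the saddle point and of the minima on both sides as B3LYP-D3(BJ)/def2-SVP gave them, the barrier in electronic energy above the reactant at its lowest located minimum in the gas phase is 28.3 kcal/mol at B3LYP-D3(BJ)/def2-SVP, 26.6 kcal/mol at B3LYP-D3(BJ)/def2-TZVP, 32.0 kcal/mol at PBE0-D3(BJ)/def2-SVP, 36.2 kcal/mol at ωB97X-D/def2-SVP and 34.8 kcal/mol at ωB97M-V/def2-TZVP. What does each step away from the geometry's own level amount to? Going from B3LYP-D3(BJ)/def2-SVP to B3LYP-D3(BJ)/def2-TZVP//B3LYP-D3(BJ)/def2-SVP, in electronic energy in the gas phase, lowers the barrier, counted from the reactant at its lowest located minimum, by 1.7 kcal/mol. Going from B3LYP-D3(BJ)/def2-SVP to PBE0-D3(BJ)/def2-SVP//B3LYP-D3(BJ)/def2-SVP, in electronic energy in the gas phase, raises the barrier, counted from the reactant at its lowest located minimum, by 3.7 kcal/mol. Going from B3LYP-D3(BJ)/def2-SVP to ωB97X-D/def2-SVP//B3LYP-D3(BJ)/def2-SVP, in electronic energy in the gas phase, raises the barrier, counted from the reactant at its lowest located minimum, by 7.9 kcal/mol.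

Where does the step lead? The step has a reaction energy of -17.8 kcal/mol in electronic energy between the minima at the two ends of the path at ωB97M-V/def2-TZVP//B3LYP-D3(BJ)/def2-SVP in the gas phase. It also shows a reaction energy of -15.9 kcal/mol in electronic energy between the minima at the two ends of the path at B3LYP-D3(BJ)/def2-SVP in the gas phase. The calculation adds a reaction energy of -19.7 kcal/mol in electronic energy between the separate, relaxed molecules of the two sides at ωB97M-V/def2-TZVP//B3LYP-D3(BJ)/def2-SVP in the gas phase. The blind forecast of -18.0 kcal/mol for the reaction energy in electronic energy between the separate, relaxed molecules of the two sides at ωB97M-V/def2-TZVP//B3LYP-D3(BJ)/def2-SVP in the gas phase was 1.7 kcal/mol too high, which counts as a hit.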